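`[H]/N=[C:8]([O:1]C)/[CH:6]=[CH:7]/C`

Student: How high is the barrier for moving the methoxy group from C8 to C7 in `[H]/N=[C:8]([O:1]C)/[CH:6]=[CH:7]/C`, and what does the saddle point look like?

Tutor: Let me begin with what somebody thought who saw only the structures. The forecaster thought of a thermal shift of an oxygen substituent from one terminus of a three-carbon unit to the other, in a single molecule. It reasoned that the oxygen would have to bridge both termini in a tight four-centre arrangement, and that such an arrangement should be poorly set up in its orbitals. The forecaster expected help from the nitrogen on C8, which it thought could take up electron density as the oxygen leaves. It reasoned that the oxygen lone pairs should support the bridging. It also reasoned that the methyl group on C7 should stabilise some positive character there. The forecaster judged this help to be small, and it expected a high barrier all the same. The forecaster pictured the oxygen bridging the two carbons almost symmetrically, so it expected the two partial bonds to be alike in length, with the forming one a little longer than the breaking one. The forecaster concluded that the transition state would be central.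

Now the structures themselves. In the reactant O1 is bonded to C8, the carbon that also carries the imine nitrogen, and C6 and C7 share a double bond. In the product `C[O:1][CH:7](C)[CH:6]=[C:8]=N` O1 is bonded to C7. Between these two pictures C7-O1 forms and C8-O1 breaks. C6-C7 drops to a single bond, and C8-C6 rises to a double bond. The reacting atoms O1, C8, C6 and C7 form a ring of four atoms at the saddle point.

How long are the two bonds to oxygen there? The calculation gives lengths of 2.04 Å for C7-O1 and 2.01 Å for C8-O1 at the transition state. To judge what these distances mean for the bonding we need a convention: by bond order is meant the Wiberg bond order in the IAO basis, by charge the IAO charge, at B3LYP-D3(BJ)/def2-SVP on the data set's geometries. At the saddle point the calculation finds C7-O1 with a bond order of 0.41 at the transition state and C8-O1 with a bond order of 0.37. On how far each has come: C7-O1 has made 42% of its change in bond order, and C8-O1 has made 65% of its change in bond order. In the carbon frame the calculation gives C6-C7 with a bond order of 1.35 and C8-C6 with a bond order of 1.38. The oxygen carries a charge of -0.50 e on O1, according to the calculation.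

Next come the energies, and with them a word on how they are counted: unless something else is named, an energy here is an electronic energy at B3LYP-D3/TZVP in the gas phase, and a barrier is counted from the reactant as the data set optimised it on its own. The energies are the RGD1 data set's own, at B3LYP-D3/TZVP; the set assigned the saddle point to this reaction with a trained classifier and reports no path followed from it at a DFT level; bond orders and charges are ours, at B3LYP-D3(BJ)/def2-SVP on the data set's geometries. For the forward direction the calculation gives a 70.9 kcal/mol barrier in electronic energy at B3LYP-D3/TZVP in the gas phase (above the reactant as the data set optimised it on its own). Between the two sides it gives a reaction energy of 23.0 kcal/mol in electronic energy at B3LYP-D3/TZVP in the gas phase (between the molecules of the two sides, each as the data set optimised it on its own). For the way back it gives a 47.9 kcal/mol reverse barrier in electronic energy at B3LYP-D3/TZVP in the gas phase (above the product as the data set optimised it on its own).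

That leaves the verdicts, item by item. On the forming bond: the blind forecast of 2.05 Å for C7-O1 at the transition state came out 0.01 Å too long, which counts as a hit. On the breaking bond: the forecast of 1.95 Å for C8-O1 came out 0.06 Å too short, which counts as a hit. On the look of the saddle point: the blind forecast that the transition state would be central holds: the saddle point is central. On the height: the blind forecast of 45.0 kcal/mol for the barrier in electronic energy at B3LYP-D3/TZVP in the gas phase (above the reactant as the data set optimised it on its own) came out 25.9 kcal/mol too low.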